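Which groups stand guard at the moving bond? Start with `c1c(c[cH:8][c:6]([c:1]1Cl)-[c:3]1[n:2]c(NCCNc2nc(C(F)(F)F)ccn2)nc[c:7]1-[n:5]1ccnc1)Cl`, compound P, where the bond C3-C6 joins a pyrimidine ring to a dichlorophenyl ring. Around C3-C6 of compound P, C1 bears a chlorine, C8 bears a hydrogen, C7 bears an aryl ring and N2 is bare. Now turn to `c1cc([C@@H]2[C@@H](N3C(=O)[C@H]4N(CCN(C(=O)[NH:14][c:17]5[c:12]([n:13]ccc5)-[c:11]5[c:9]([Cl:10])ccc[cH:16]5)C4)C3=O)C2)ccc1`, compound Q, where the bond C12-C11 joins a pyridine ring to a chlorophenyl ring. Of the four atoms beside the axis of compound Q, C9 bears a chlorine, C16 bears a hydrogen, C17 bears a nitrogen substituent and N13 is bare.

Set the drawings side by side and you see one pattern: a benzene ring carrying chlorine on one partner, a ring holding nitrogen on the other, and a single bond between them. What differs there? Compound P carries a further chlorine across its benzene ring from C6, and at C7 it carries an imidazole ring joined through N5. Compound Q has no chlorine beyond Cl10, and at C17 it carries the urea nitrogen N14, which holds a hydrogen and leads through a carbonyl group into a piperazine ring. That piperazine ring is fused to a hydantoin ring, whose nitrogen bears a cyclopropane ring with a phenyl group. Far from its axis, compound P runs from the pyrimidine carbon between the ring nitrogens through an ethylene chain, with amino groups at its ends, to another pyrimidine ring carrying a trifluoromethyl group. Each shows a rotation around the bond linking two aromatic rings, through the flat form. How were the paths traced? Behind the geometries and energies stands a neural network potential, OrbMol v2.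

Follow compound P first, from the starting form up the path. Gas-phase electronic energy is meant, counted from the starting form. Here you find a climb of 9.3 kcal/mol to the saddle point for compound P. Each barrier comes from one starting conformer only. Which atoms pass which? At the top of the barrier C7 of compound P faces C8 and N2 faces C1. How far do the rings turn? The angle between the two ring planes of compound P goes from about 85° in the starting form to 1° at the top of the barrier and to about 70° in the final form. Read N5 as the imidazole nitrogen and H8 as the hydrogen on C8. At the top of the barrier, where C7 of compound P meets C8, N5···H8 is down to 2.12 Å. Does the imidazole ring stay still? The group joined through C7-N5 of compound P turns as well. Where does the path end? The end minus the start of compound P is 0.4 kcal/mol, too little to call one the lower. What stands behind these energies? The potential approximates ωB97M-V/def2-TZVPD.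

Compound Q follows the same plan, with its urea nitrogen in the place of the imidazole nitrogen. Now you meet a 14.7 kcal/mol barrier for compound Q, with 12.8 kcal/mol for the reverse step of compound Q. Where does this path end? Counted from the start, the final form of compound Q is 1.9 kcal/mol higher. Who faces whom? In the flat form of compound Q C17 lines up with C16, and N13 with C9. How far do these rings turn? At the top of the barrier the twist about C12-C11 of compound Q comes to 7°; it is about 65° in the starting form and about 60° in the final form. Take H16 as the hydrogen on C16 and Cl10 as the chlorine on C9. Where C17 of compound Q passes C16, N14···H16 closes to 2.15 Å at the top of the barrier. At the top of the barrier, where N13 of compound Q meets C9, N13···Cl10 is down to 2.81 Å. What of the bond itself? In the starting form C12-C11 of compound Q is 1.49 Å, at the top of the barrier 1.50 Å, in the final form 1.49 Å. And the ring angle at C11? The angle C12-C11-C16 of compound Q is 119° in the starting form, 121° at the top of the barrier and 119° in the final form.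

Now put the barriers together. From compound P to compound Q the barrier goes up by 5.4 kcal/mol. Does that gap belong to the axis alone? These are different molecules, so a gap in barrier need not come from the axis alone. And how far did the search go? Each molecule has one located transition state here, and more may exist.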